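`CC(C)O/C=[C:4]1/[CH2:9][C:2](=O)[O:1]1`

Let us start with the ring on the board. O1, C2, C9 and C4 make a four-membered ring. C2 carries a carbonyl oxygen, C9 is a methylene, and C4 has an exocyclic double bond to a carbon bearing the isopropoxy group. We write the step as `CC(C)O/C=[C:4]1/[CH2:9][C:2](=O)[O:1]1>>CC(C)OC=[C:4]=[CH2:9].O=[C:2]=[O:1]`. Two bonds break, C9-C2 and O1-C4. On the right we draw C9-C4 as a double bond of the allene and C2-O1 as a double bond of carbon dioxide.

The step drawn here, read from left to right, is a loss of carbon dioxide from a 4-alkylidene beta-lactone to an allene.

What would we look for from these structures alone? The forecaster judged that forming carbon dioxide should pull the barrier down. It reasoned that two breaking bonds should still cost real energy. The forecaster reasoned that the isopropoxy group should push electron density toward C4, and that C4 would then release O1 with the electron pair staying on O1. It argued that breaking C9-C2 first would put negative charge on C9, which the alkoxy group should destabilize. The forecaster concluded that O1-C4 would stretch ahead of C9-C2. It concluded that one transition state should link reactant and products with no intermediate, so the path would run in one stage. The forecaster pictured that transition state roughly midway between reactant and products, with two bonds partly broken.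

Now we walk the path. Unless something else is named, an energy here is an electronic energy at B3LYP-D3(BJ)/def2-SVP in the gas phase, and a barrier is counted from the minimum at the reactant end of the path. Bond orders are Wiberg bond orders in the IAO basis.

Where does the transition state lie? The transition state comes at 58% of the stretch of the path in which the bonds change. Take C9-C2 and O1-C4 next: at 58% of the stretch of the path in which the bonds change the electronic energy at B3LYP-D3(BJ)/def2-SVP in the gas phase is 47.5 kcal/mol above the minimum at the reactant end of the path, with C9-C2 at 1.81 Å (bond order 0.53), O1-C4 at 2.18 Å (0.18). Now its position: the blind forecast that the transition state would be central does not hold: the two breaking bonds have made 62% of their change in bond order at the transition state, on average: by that measure (under 40% early, over 60% late) it is late; where it lies on the way, in per cent of the stretch, is another measure.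

How high is the climb? The calculation gives a 52.4 kcal/mol barrier in electronic energy above the minimum at the reactant end of the path at ωB97M-V/def2-TZVP//B3LYP-D3(BJ)/def2-SVP in the gas phase. Beside it stands a 47.5 kcal/mol barrier in electronic energy above the minimum at the reactant end of the path at B3LYP-D3(BJ)/def2-SVP in the gas phase. The blind forecast of 32.0 kcal/mol for the barrier in electronic energy above the minimum at the reactant end of the path at B3LYP-D3(BJ)/def2-SVP in the gas phase came out 15.5 kcal/mol too low.

Do the two breaking bonds change together or one after the other? The blind forecast that O1-C4 would change before C9-C2 along the path holds: along the path C9-C2 lags behind O1-C4. In the calculation, O1-C4 is half changed at 41% of the stretch of the path in which the bonds change, and C9-C2 is half changed at 61% of that stretch. For the shape of the path, the blind forecast that the path would run in one stage holds: the path runs in one stage.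

We check C9-C2 and O1-C4 once more: at 97% of the stretch of the path in which the bonds change the electronic energy at B3LYP-D3(BJ)/def2-SVP in the gas phase is 24.9 kcal/mol above the minimum at the reactant end of the path, with C9-C2 at 2.23 Å (bond order 0.09), O1-C4 at 2.42 Å (0.02). At 97% of that stretch the path is not yet at its end: the energy there lies 29.1 kcal/mol above the minimum at the product end of the path. The step has a reaction energy of -4.2 kcal/mol in electronic energy between the minima at the two ends of the path at B3LYP-D3(BJ)/def2-SVP in the gas phase.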